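What has to be made and broken here can be read from `COC(OC)/C(C)=[C:4]1\[CH2:6][C:7](=O)[O:3]1>>COC(OC)C(C)=[C:4]=[O:3].O=[C:7]=[CH2:6]`: C6-C4 breaks, C7-O3 breaks, C6-C7 rises to a double bond and O3-C4 rises to a double bond. As drawn, from left to right, this step is a [2+2] cycloreversion of a 4-alkylidene beta-lactone to two ketenes. The step joins no new pair of atoms: each bond that gains order links two atoms already bonded in the reactant.

The reactant, `COC(OC)/C(C)=[C:4]1\[CH2:6][C:7](=O)[O:3]1`, holds a four-membered ring made up of C4, C6, C7 and O3. Going round the ring, C6 is a methylene carbon between C4 and C7, and O3 is the ring oxygen between the same two carbons. C7 is a carbonyl carbon: beside C6 and O3 it bears a doubly bonded oxygen outside the ring. C4 carries no hydrogen; beside C6 and O3 it bears a doubly bonded carbon outside the ring. That alkene carbon has two substituents, a methyl group and a dimethoxymethyl group, the latter a carbon with one hydrogen and two methoxy groups. The alkene bond at C4, the carbonyl bond at C7, the two hydrogens on C6 and every bond of the substituents are the same on both sides of the arrow.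

The four-membered ring is gone in the products, and two chains of cumulated double bonds stand in its place. In `[CH2:6]=[C:7]=O`, C6 is a methylene end doubly bonded to C7, which keeps its oxygen. In `COC(OC)C(C)=[C:4]=[O:3]`, C4 stands between O3 and the alkene carbon, which still bears the methyl and dimethoxymethyl groups.

Electronic energies in the gas phase, barriers from the reactant at its lowest located minimum; both levels on geometries from B3LYP-D3(BJ)/def2-SVP. This step's barrier reads 47.5 kcal/mol at M06-2X/def2-TZVP and 47.5 kcal/mol at ωB97M-V/def2-TZVP, a move by 0.0 kcal/mol. The 55 steps of its class computed alike show +0.5 kcal/mol in the median for that change, eight of ten between +0.1 kcal/mol and +1.0 kcal/mol: this step lies under the lower end of that span. A small median move, +0.5 kcal/mol: what counts on a next step of this class computed alike is the allowance, 0.5 kcal/mol around the barrier at M06-2X/def2-TZVP with the median added: it held in eight of ten or more of these steps. On this step itself 47.5 kcal/mol with the median added gives 48.0 kcal/mol, 0.5 kcal/mol from the 47.5 kcal/mol at ωB97M-V/def2-TZVP: within that allowance; that allowance is the span's longer side: a step can lie beyond the nearer end of the span and within the allowance; with nothing added the two barriers lie 0.0 kcal/mol apart; this step is one of the 55 steps counted.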